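`C=C/[CH:6]=[N+:5](/C)[O-:3].COC(=O)C[C:8]#[CH:2]>>C=C[C@@H:6]1[N:5](C)[O:3][C:8](CC(=O)OC)=[CH:2]1`

`C/[CH:6]=[N+:5](/C)[O-:3].COC(=O)C[C:8]#[CH:2]>>COC(=O)C[C:8]1=[CH:2][C@H:6](C)[N:5](C)[O:3]1`

Each of the two reactions drawn here, read from left to right, is a 1,3-dipolar cycloaddition of a nitrone to an alkyne.

The single change between the two structures lies on C6 of the nitrone: the vinyl member carries a vinyl group on that carbon, the methyl member a methyl group. C6 is itself a reacting atom, one that gains a bond in the cycloaddition. Everything else in the two drawings is shared. Each nitrone has a C6-N5 double bond, a formal positive charge on N5, which also bears a methyl group, and a formal negative charge on O3. The partner in both reactions is one alkyne, a methyl ester whose C2-C8 triple bond ends in a hydrogen on C2, while C8 is joined through a methylene group to the ester carbonyl. Two bonds form, C6-C2 and O3-C8, and none is drawn as breaking. C6-N5 drops to a single bond, and C2-C8 becomes a double bond. Each product is a neutral five-membered ring of C6, N5, O3, C8 and C2, with the ester side chain on C8 and, on the new stereocentre C6, the group that defines the member: vinyl, its double bond untouched, or methyl.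

The zero of both barriers is the separated molecules; both media are asked on one set of geometries, optimised in the gas phase; the kind of energy and the level stay the same throughout: electronic energy, at B3LYP-D3(BJ)/def2-SVP; at 1.0 kcal/mol or less a gap counts as too close to call.

In the gas phase the barrier is 7.2 kcal/mol for the vinyl member and 5.3 kcal/mol for the methyl member; the gap is 1.9 kcal/mol, and the lower barrier is the methyl member's.

In a conductor-like polarizable continuum model of toluene the calculation gives 10.4 kcal/mol for the vinyl member and 8.5 kcal/mol for the methyl member; between the two lies a gap of 1.9 kcal/mol, the methyl member being the lower.

Set against the gas phase, the conductor-like model of toluene moves the vinyl member's barrier by +3.2 kcal/mol and the methyl member's by +3.2 kcal/mol; the gap, the methyl member's barrier less the vinyl member's, stays at -1.9 kcal/mol: no move, to the tenth.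

Taking the counted pairs of the class together, 266 pairs of 274 reactions, the sizes of the moves have these medians: 2.2 kcal/mol for a barrier, 0.2 kcal/mol for a gap; for eight of ten gaps the move is 0.4 kcal/mol or less; where the gap is called in the gas phase, in 183 pairs, the order holds in the conductor-like model of toluene in 173, turns in none and is too close to call in 10; this pair is among those counted.

Should a further pair of this class come up, take the gap in the gas phase as the estimate of the gap in the conductor-like model of toluene, usually to within 0.4 kcal/mol; against a gap's 0.2 kcal/mol, a barrier's own median move is 2.2 kcal/mol: twice as much or more; what is counted is how the change of medium carries through a pair, not the error of the continuum model.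

This pair's gap moves by 0.0 kcal/mol, within the 0.4 kcal/mol that eight of ten keep; and the order stands: the lower barrier is the methyl member's in the gas phase and in the conductor-like model of toluene.

How often such an estimate holds was counted on some computed cases of the class; for further cases it may hold less often.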